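Which groups sit on the reacting atoms? In ethanimine, `[H]/[N:8]=[CH:6]\C`, C6 bears a methyl group and one hydrogen, N8 bears one hydrogen, and the methyl group and that hydrogen are drawn on the same side of the C6-N8 double bond. The partner is an enol that carries an amino group, `N/[CH:1]=[CH:3]/O`: C1 bears the amino group and one hydrogen, C3 bears a hydroxyl group and one hydrogen, and the two groups are drawn trans across the C3-C1 double bond. The product is `C[CH:6]1[NH:8][CH:1](N)[CH:3]1O`. The bonds that change in this step: a carbon-carbon bond forms, a carbon-nitrogen bond forms, a carbon-carbon double bond becomes a single bond and a carbon-nitrogen double bond becomes a single bond; the members of its class, steps that start from two molecules, drawn from a public data set and recomputed here, share this pattern. For the class it counts which bonds change and which of them share an atom, nothing else in the molecules; no member has more than 10 non-hydrogen atoms.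

Which atom meets which? The imine carbon C6 meets C3, the carbon with the hydroxyl group: C6-C3 forms. The imine nitrogen N8 meets C1, the carbon with the amino group: N8-C1 forms. C3-C1 drops to a single bond, and C6-N8 drops to a single bond. At the saddle point the reacting atoms form a ring of four atoms.

What is new in the product? It is an azetidine, a saturated ring of four atoms running C6, N8, C1, C3. C1 now bears two nitrogen atoms, N8 and that of the amino group, and C3 bears its hydroxyl group between two ring carbons.

Both barriers are electronic energies in the gas phase, counted from the separated molecules, on geometries from B3LYP-D3(BJ)/def2-SVP. From M06-2X/def2-TZVP to ωB97M-V/def2-TZVP this step's barrier goes from 53.1 kcal/mol to 52.4 kcal/mol: by -0.7 kcal/mol. Over 85 steps of the class, computed alike, that change has a median of -1.0 kcal/mol; its middle eight tenths run from -2.0 kcal/mol to -0.4 kcal/mol: this step lies inside that span. For a next step of this class computed alike, add the class's median to its barrier at M06-2X/def2-TZVP and allow 1.0 kcal/mol either way for the barrier at ωB97M-V/def2-TZVP: it held in eight of ten or more of these steps. If nothing is added, this step's barrier at M06-2X/def2-TZVP is 0.7 kcal/mol off the one at ωB97M-V/def2-TZVP; adding the median gives 52.1 kcal/mol and leaves 0.3 kcal/mol: within the allowance. The 85 steps counted include this step.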